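`CC(=O)[N-:8]/[N+:6](C)=[N:7]/C.C[C:2](CC#N)=[CH2:4]>>CC(=O)[N:8]1[N:6](C)[N:7](C)[C@@:2](C)(CC#N)[CH2:4]1`

`CC(=O)[N-:8]/[N+:6](C)=[N:7]/C.CO[C:2](C)=[CH2:4]>>CO[C@:2]1(C)[N:7](C)[N:6](C)[N:8](C(C)=O)[CH2:4]1`

One class holds both reactions shown: taken from left to right as drawn, either one is a 1,3-dipolar cycloaddition of an azimine to an alkene.

One group separates the two structures: the cyanomethyl member carries a cyanomethyl group on C2 of the alkene, and the methoxy member carries a methoxy group there. On the left-hand side of each reaction stand two separate molecules, the azimine shared by both members and the alkene, whose double bond joins C2 to the methylene carbon C4. The azimine is a chain of the nitrogen atoms N8, N6 and N7: N8 carries the acetyl group and a formal negative charge, N6 carries a methyl group and a formal positive charge, and N7 is double-bonded to N6 and carries a methyl group. On the right-hand side stands one molecule, a five-membered ring of three nitrogen atoms and two carbon atoms. In both members N7-C2 forms, and N8-C4 forms. N7-N6 drops to a single bond, C2-C4 drops to a single bond, and the formal charges on N6 and N8 are gone. The changed group stands on C2, an atom whose bonds change, on both sides of each reaction. In the cyanomethyl member a methylene carbon links the cyano group to C2; in the methoxy member the oxygen atom is bonded to C2 directly.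

The four numbers rest on the structures optimised in the gas phase; both reaction energies are defined alike: the difference between the separate, relaxed molecules of the two sides, with the left-hand side subtracted; lower means more negative or less positive, and a lower member is named only where the two differ by more than 1.0 kcal/mol; only the medium changes; the reaction energies stay electronic and at B3LYP-D3(BJ)/def2-SVP.

The cyanomethyl member has a reaction energy of -47.1 kcal/mol in the gas phase, the methoxy member one of -42.1 kcal/mol: the cyanomethyl member is lower in reaction energy by 5.0 kcal/mol.

In a conductor-like polarizable continuum model of acetonitrile the reaction energy of the cyanomethyl member is -41.1 kcal/mol and that of the methoxy member -36.1 kcal/mol: a difference of 5.0 kcal/mol, and the cyanomethyl member lies lower.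

Run the methoxy member's reaction forwards and the cyanomethyl member's backwards, on paper: the energy of that exchange is the methoxy member's reaction energy less the cyanomethyl member's.

Between the gas phase and the conductor-like model of acetonitrile the shifts in reaction energy are +6.0 kcal/mol for the cyanomethyl member, +6.0 kcal/mol for the methoxy member: the difference stays at +5.0 kcal/mol, the same to the tenth.

The count for this class covers 289 pairs built from 214 reactions: one reaction energy shifts by 6.1 kcal/mol and a pair's difference by 1.0 kcal/mol (median sizes); in eight pairs out of ten the difference changes by 1.7 kcal/mol at most; ranking is possible in the gas phase for 224 pairs: in the conductor-like model of acetonitrile the ranking comes out the same in 193, opposite in 1, too close to call in 30; this pair is part of that count.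

In the case of one more pair from this class, the difference in the gas phase is kept as the estimate in the conductor-like model of acetonitrile, with 1.7 kcal/mol either way covering eight cases out of ten; the ranking is kept in 193 of 224 ranked pairs; single reaction energies are shifted at least twice as much, 6.1 kcal/mol against 1.0 kcal/mol in the median; the counts compare one setting with the other and give no verdict on the continuum model.

In this pair the difference is the same to the tenth at both settings, within the rule's 1.7 kcal/mol; the ranking is the same both times: the cyanomethyl member lies lower in the gas phase and in the conductor-like model of acetonitrile.

How often such an estimate holds was counted on some computed cases of the class; for further cases it may hold less often.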